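Two rings, joined through an amide, make up `CC(C)(C)OC(Nc1nc([c:6]([C:3]([N:5]([c:4]2c(C)cc(cc2C)C)[CH3:1])=[O:2])s1)C)=O`, case A: a benzene ring with three methyl groups sits on N5, and a five-membered ring holding sulfur and nitrogen sits on C3. That five-membered ring also carries a methyl group and an amino group capped with a tert-butoxycarbonyl unit. Again an amide links the rings in `[cH:12]1[c:9](cnc(c1)OC)[N:7]([C:11]([c:8]1ccc(-c2ccccc2)cc1)=[O:13])[CH3:10]`, case B: a six-membered ring with one nitrogen and a methoxy group sits on N7, and a benzene ring carrying a further benzene ring sits on C11. Each shows a rotation around the carbon-nitrogen bond of an N-aryl amide. Look at the moving part and you see the same frame twice: a carbonyl carbon holding oxygen and a ring, bonded to a nitrogen holding a methyl group and a ring. The origin of both geometries and energies is OrbMol v2, a neural network potential. Now the contrast at that frame: the ring atoms beside C4 each carry a methyl group, whereas the ring atoms beside C9 each carry hydrogen, and C6 belongs to the five-membered ring, while C8 belongs to a benzene ring. These molecules differ in more than the groups beside the axis. Follow case A first. What happens to the groups around the axis? C1 and C4 of case A trade places: C1 is on the side of O2 at the outset, C4 at the finish. C3-N5 of case A moves from 1.37 Å through 1.45 Å at the top to 1.37 Å. The group joined through C4-N5 of case A turns as well, and a turn about C3-C6 of case A comes with the motion. The potential approximates ωB97M-V/def2-TZVPD. Now take case B and read it point by point. At the outset C10 of case B stands on the side of O13, and at the finish C9 does. What does the axis do? At the top C11-N7 of case B comes to 1.45 Å; it is 1.38 Å at the outset and 1.38 Å at the finish. And the carbonyl? C11-O13 of case B is 1.22 Å at the outset, 1.20 Å at the top and 1.22 Å at the finish. C11-C8 of case B goes from 1.50 Å at the outset to 1.49 Å at the top and to 1.50 Å at the finish. What shape does the nitrogen take? At the top the sum of the three bond angles at N7 of case B comes to about 340°; it is 356° at the outset and 357° at the finish. How do its two groups stand? At the top both groups on N7 of case B lean toward O13, one on each face of the carbonyl plane. The torsion angle O13-C11-N7-C10 of case B reads 66° at the top, against about 0° at the outset and about 150° at the finish. The torsion angle O13-C11-N7-C9 of case B is about -155° at the outset, -68° at the top and about -10° at the finish. And the neighbouring bonds? A turn about C9-N7 of case B comes with the motion. The twist about C9-N7 (zero when flat) of case B reads about 5° at the top, against about 70° at the outset and about 25° at the finish. A turn about C11-C8 of case B comes with the motion. How far must you climb? Values are gas-phase electronic energy, counted from the first minimum. You face a climb of 20.1 kcal/mol to the saddle point for case A and a barrier of 12.7 kcal/mol for case B. One starting conformer of each molecule was followed. Where do the paths end? The second minimum of case A sits 4.9 kcal/mol above the first, and the end of case B lies 3.6 kcal/mol above the start. Each molecule has one located saddle point here, and more may exist. Your tally also lists 9.1 kcal/mol for the reverse step of case B. Now put the two climbs together. Case B passes over a barrier 7.4 kcal/mol lower than that of case A.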